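`Cl[C:8]#[N+:2][N-:7]c1ccccc1.O=[N+]([O-])[CH:9]=[CH2:6]`

The dipole `Cl[C:8]#[N+:2][N-:7]c1ccccc1` is a nitrile imine. Its carbon end, C8, bears a chlorine atom, and its nitrogen end, N7, bears a phenyl ring. N2 stands between them. Each alkene has a methylene end, C6, and a substituted carbon, C9. In `[CH2:6]=[CH:9][N+](=O)[O-]` C9 carries a nitro group, and in `C=CC` it carries a methyl group. The two reactions differ in nothing else.

Two bonds form, C8-C9 and N7-C6, while C9-C6 drops to a single bond and C8-N2 drops from a triple to a double bond. A five-membered ring closes. The varied group sits directly on C9, an atom that gains a new bond.

What should that group do to the barrier? The forecaster reasoned that the dipole's filled orbital would interact mainly with the alkene's empty orbital. It reasoned that a nitro group would lower that empty orbital strongly and shrink the gap between the two orbitals. A methyl group should raise the alkene's orbitals mildly. The forecaster judged the methyl alkene to be the less activated partner. The forecaster expected the nitro member to have the lower barrier and guessed a figure for the gap between the members.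

The level is ωB97M-V/def2-TZVP//B3LYP-D3(BJ)/def2-SVP in the gas phase and the energies are given in electronic energy, unless something else is named; a barrier is counted from the separated molecules. The blind forecast that the nitro member would have the lower barrier holds: the barrier in electronic energy above the separated molecules at ωB97M-V/def2-TZVP//B3LYP-D3(BJ)/def2-SVP in the gas phase for the methyl member, 4.2 kcal/mol, is higher than that for the nitro member, -0.5 kcal/mol. On the gap itself, the blind forecast of 6.0 kcal/mol for the gap by which the nitro member would lie below the other, both barriers taken in electronic energy above the separated molecules at ωB97M-V/def2-TZVP//B3LYP-D3(BJ)/def2-SVP in the gas phase, came out 1.3 kcal/mol too large, which counts as a hit.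

In the calculation, the barrier in electronic energy above the separated molecules at ωB97M-V/def2-TZVP//B3LYP-D3(BJ)/def2-SVP in the gas phase of the nitro member lies 4.7 kcal/mol below that of the methyl member. At the level of the geometries, the barrier in electronic energy above the separated molecules at B3LYP-D3(BJ)/def2-SVP in the gas phase for the nitro member, -4.5 kcal/mol, is lower than that for the methyl member, 0.2 kcal/mol.

What do the two transition states look like, bond by bond? The bond orders are of Wiberg's kind, in the IAO basis and the charges are IAO charges, at B3LYP-D3(BJ)/def2-SVP. The varied group stands on C9. The bond to look at now is C8-C9. The optimised structures have lengths of 2.39 Å for C8-C9 and 2.54 Å for N7-C6 at the transition state of the methyl member, and lengths of 2.38 Å for C8-C9 and 2.38 Å for N7-C6 at the transition state of the nitro member. The two members are about the same in the C8-C9 distance, the charge on C8, the charge on N7 and the charge on C9, all at the transition state.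

The other new bond is N7-C6. N7-C6 at the transition state of the methyl member, 2.54 Å, is longer than that bond at the transition state of the nitro member, 2.38 Å. Within the nitro member, N7-C6 and C8-C9 are about equally far along at the transition state of the nitro member. For the pair as a whole, the transition state is early in both members.

What sits on the methylene carbon at this point? Here the charge on C6 at the transition state of the nitro member, -0.25 e, is more positive than that at the transition state of the methyl member, -0.29 e.

Where does the step end? The reaction energy in electronic energy between the separate, relaxed molecules of the two sides at ωB97M-V/def2-TZVP//B3LYP-D3(BJ)/def2-SVP in the gas phase for the nitro member, -73.3 kcal/mol, is higher than that for the methyl member, -76.4 kcal/mol.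

And the N7-C6 distance at the transition state, how does it go with the barrier?

In this pair the lower barrier in electronic energy above the separated molecules at ωB97M-V/def2-TZVP//B3LYP-D3(BJ)/def2-SVP in the gas phase goes with the shorter N7-C6 distance at the transition state.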